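The forecaster pictured a ring on seeing the two structures. They are these: `CC[C:6]#[C:9][C@@H:4](C)[O:2][CH:8]=[CH2:7]>>CC[C:6]([CH2:7][CH:8]=[O:2])=[C:9]=[CH:4]C`.

What does the drawing itself say? On the left, O2 links two groups. One is the vinyl group, with C8 bonded to O2 and C7 at its methylene end. The other starts at C4, which bears a methyl group and a hydrogen and is bonded to C9 of the triple bond. The far alkyne carbon, C6, bears an ethyl group. On the right, C7-C6 forms and O2-C4 breaks. C8-O2 rises to a double bond, so O2 and C8 end up in an aldehyde. C7-C8 drops to a single bond. C4-C9 rises to a double bond, the triple bond C9-C6 drops to a double bond, and C4, C9 and C6 make up the allene.

The step drawn here, read from left to right, is a propargyl Claisen-type [3,3]-sigmatropic rearrangement to an allene.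

In the computed transition state, the group on the carbon losing its bond to oxygen is pseudo-equatorial: seen along the breaking bond, it lies farther than that carbon's hydrogen from the carbon beyond the oxygen; the pseudo-axial arrangement was not computed, so this barrier is that of the pseudo-equatorial arrangement alone and is not shown to be the reaction's lowest.

How high should the barrier be? The forecaster reasoned that the methyl group on C4 would stabilize the partial positive character building on that carbon as the carbon-oxygen bond loosened. It expected the alkyne to be a poorer acceptor for C7 than an alkene would be, since the new bond would have to form at a linear carbon that would need to bend. It concluded with a single figure for the barrier in free energy.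

What should the transition state look like? The forecaster guessed one distance for the forming bond C7-C6 and one for the breaking bond O2-C4. It reasoned that both bonds would be partly made or partly broken, with neither far advanced. It concluded that the transition state would sit at the centre of the path.

Now the calculation. What kind of path links the two structures? The path runs in one stage. Its saddle point has a single imaginary frequency of 462i cm-1.

How high is the climb to that saddle point? The level is M06-2X/def2-TZVP//B3LYP-D3(BJ)/def2-SVP in the gas phase and the energies are given in free energy (harmonic, 1 M), unless something else is named; a barrier is counted from the minimum at the reactant end of the path. Keeping the structures of the saddle point and of the minima on both sides as B3LYP-D3(BJ)/def2-SVP gave them, the barrier in free energy (harmonic, 1 M) above the minimum at the reactant end of the path in the gas phase is 26.9 kcal/mol at B3LYP-D3(BJ)/def2-SVP, 32.4 kcal/mol at M06-2X/6-31G(d), 29.1 kcal/mol at PBE0-D3(BJ)/def2-SVP, 31.8 kcal/mol at ωB97X-D/6-311+G(d,p) and 33.5 kcal/mol at M06-2X/def2-TZVP. The blind forecast of 30.0 kcal/mol for the barrier in free energy (harmonic, 1 M) above the minimum at the reactant end of the path at M06-2X/def2-TZVP//B3LYP-D3(BJ)/def2-SVP in the gas phase lies 3.5 kcal/mol under the calculated value.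

Where does the product end lie against the reactant end? The step carries a -15.2 kcal/mol reaction energy in free energy (harmonic, 1 M) between the minima at the two ends of the path at M06-2X/def2-TZVP//B3LYP-D3(BJ)/def2-SVP in the gas phase.

What of the carbon-oxygen bond that has to break? The optimised minimum on the left has an O2-C4 distance of 1.43 Å at the reactant end of the path. The saddle structure shows an O2-C4 distance of 1.86 Å at the transition state. The forecast of 1.95 Å for O2-C4 is 0.09 Å longer than the calculated value and counts as a hit.

What of the new bond? The finished bond has a C7-C6 distance of 1.52 Å at the product end of the path. On the way there, the saddle structure shows a C7-C6 distance of 2.28 Å at the transition state. The forecast of 2.25 Å for C7-C6 is 0.03 Å shorter than the calculated value and counts as a hit.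

Where on the path does the transition state sit, then? The charges are IAO charges and the bond orders are of Wiberg's kind, in the IAO basis, at B3LYP-D3(BJ)/def2-SVP. The two bonds that form and break stand at a C7-C6 bond order of 0.29 at the transition state and an O2-C4 bond order of 0.46. In the same structure, the bonds between them show a C8-O2 bond order of 1.36, a C4-C9 bond order of 1.34 and a C7-C8 bond order of 1.54. The former triple bond shows a C9-C6 bond order of 2.41. Counted on the way to the product, C7-C6 has covered 29% of the way to its product bond order, and O2-C4 has covered 50% of the way to its product bond order. The two forming and breaking bonds have made 39% of their change in bond order on average, and the structure has a synchronicity of 0.74 at the transition state. The blind forecast that the transition state would be central does not hold: the transition state is early.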